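Student: How high is the barrier for this step, and how close does a reading of the bare structures come to what the calculation gives?

Tutor: The forecaster thought first that each molecule should have two unlike ends. Here is the drawing that it had before it: `C/[N+:5]([CH2-:3])=[CH:1]\[C:7](C)=O.CO[C:9]#[C:2]C>>CO[C:9]1=[C:2](C)[CH2:3][N:5](C)[C@H:1]1[C:7](C)=O`. Read it from left to right.

The step drawn here, read from left to right, is a 1,3-dipolar cycloaddition of an azomethine ylide to an alkyne.

Partner A is `[CH2-:3]/[N+:5](C)=[CH:1]/[C:7](C)=O`, which bears C1, C3, N5 and C7, and partner B is `C[C:2]#[C:9]OC`, which bears C2 and C9.

Take a moment with the structures before any number comes in. In partner A, N5 stands between C1 and C3 and carries a methyl group of its own. The drawing puts a formal positive charge on N5 and a formal negative charge on C3. C1 carries one hydrogen and the acetyl group, whose carbonyl carbon is C7, and C3 is a bare methylene end. In partner B, C9 carries the methoxy group, C2 carries a methyl group, and a triple bond joins the two. Two bonds form, C1-C9 and C3-C2. The drawn product has a five-membered ring that holds one nitrogen and a carbon-carbon double bond.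

How would somebody reason from this alone? The forecaster reasoned that C3 should be the more nucleophilic end of partner A, which is probably a mistake, since in such an ylide that end is usually the enolate-like carbon, here C1. It reasoned, again probably mistakenly, that the acetyl group would leave C1 as the accepting end, a role that more likely falls to the iminium-like C3. The forecaster argued that the methoxy group would make C2 the nucleophilic carbon and C9 the accepting one. From these premises the forecaster judged the pairing of C3 with C2 and of C1 with C9 to be electronically mismatched, so it expected a barrier above that of a well-matched pairing. The forecaster expected C3-C2, at the bare methylene end, to be the more advanced of the two bonds at the saddle point. It reasoned that C1-C9 would trail, since it lies between two substituted carbons. It expected both distances to stay clearly longer than a finished bond. The forecaster pictured a transition state that stands central on the path.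

Now let us turn to the calculation, beginning with the terms in which its energies are stated. Unless something else is named, an energy here is an electronic energy at ωB97M-V/def2-TZVP on geometries from B3LYP-D3(BJ)/def2-SVP in the gas phase and a barrier is counted from the separated molecules. How high is the step, then? On the geometries optimised at B3LYP-D3(BJ)/def2-SVP, the saddle point's and those of the minima on both sides, the barrier in electronic energy above the separated molecules in the gas phase comes to 2.6 kcal/mol at B3LYP-D3(BJ)/def2-SVP, 6.8 kcal/mol at M06-2X/def2-TZVP, 4.7 kcal/mol at ωB97X-D/def2-SVP, 8.0 kcal/mol at ωB97X-D/def2-TZVP and 5.5 kcal/mol at ωB97M-V/def2-TZVP. The blind forecast of 15.0 kcal/mol for the barrier in electronic energy above the separated molecules at ωB97M-V/def2-TZVP//B3LYP-D3(BJ)/def2-SVP in the gas phase was 9.5 kcal/mol too high.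

What lies at the other end of the path? The calculation places there a reaction energy of -83.1 kcal/mol at ωB97M-V/def2-TZVP//B3LYP-D3(BJ)/def2-SVP in the gas phase, in electronic energy, between the separate, relaxed molecules of the two sides. And how do the orbitals of the two molecules face each other? Across the pair, the gap from the HOMO of partner A to the LUMO of partner B at B3LYP-D3(BJ)/def2-SVP, 6.7 eV, is larger than the gap from the HOMO of partner B to the LUMO of partner A at B3LYP-D3(BJ)/def2-SVP, 4.7 eV.

Next we go to the saddle point itself, where the acetyl carbonyl group is s-cis to the reacting C1-N5 double bond. Begin at the acetyl end, where the optimised structure has C1-C9 measuring 2.40 Å at the transition state. The forecast of 2.45 Å for C1-C9 was 0.05 Å too long, which counts as a hit. Then go to the methylene end, where the same structure has C3-C2 measuring 2.43 Å. The forecast of 2.25 Å for C3-C2 was 0.18 Å too short. For comparison, the finished ring has C1-C9 measuring 1.52 Å at the product end of the path and C3-C2 measuring 1.51 Å.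

Lengths are one measure, and bond orders are another. The bond orders are of Wiberg's kind, in the IAO basis and the charges are IAO charges, at B3LYP-D3(BJ)/def2-SVP. The two new bonds show a bond order of 0.21 for C1-C9 at the transition state and a bond order of 0.22 for C3-C2. And the bonds already present in the partners? Their values at that same point are a bond order of 2.45 for C9-C2, a bond order of 1.15 for C1-C7 and a bond order of 1.42 for C3-N5.

How do the two new bonds compare? At the transition state, C3-C2 and C1-C9 are about equally far along, and the calculation gives them a synchronicity of 1.00 at the transition state. The path has a single stage. Where on that path does the saddle point stand? On average the two forming bonds stand at 22% of their change in bond order at the transition state. The blind forecast that the transition state would be central does not hold: the transition state is early.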